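Notes to self on this step, so I can rebuild it later from the drawing alone: `CO[C:6](=[CH2:7])/[CH:5]=[CH:2]\[CH:10]=[CH:11]/[CH2:1]C>>CO/[C:6]([CH3:7])=[CH:5]/[CH:2]=[CH:10]\[CH:11]=[CH:1]/C`.

The forecaster thought this was a thermal shift across a conjugated triene. As drawn, from left to right, this step is a [1,7]-sigmatropic hydrogen shift.

Reading the drawing: C1 is the saturated end of the chain, with a methyl group and H1 on it. C7 is the methylene end, bonded to C6, and C6 carries the methoxy group. Between them run C11, C10, C2 and C5, so the chain has seven carbons. H1-C1 breaks and H1-C7 forms. C1-C11, C10-C2 and C5-C6 each rise to a double bond, while C11-C10, C2-C5 and C6-C7 each drop to a single bond. C7 ends up as a methyl group, and C6 keeps its methoxy group.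

The forecaster pictured the chain coiling into a helical loop to let H1 bridge the two ends. It reasoned that the cis internal double bonds would let those ends approach. The forecaster argued that the methoxy group on C6 would raise electron density at C7 and help H1 settle there. That should trim the barrier relative to an unsubstituted triene. The forecaster judged that the methyl group on C1 would slightly weaken the breaking bond to H1. From these points the forecaster reasoned its way to a single figure for the barrier.

The forecaster expected the product to lie below the reactant, since its three double bonds would all be internal and more substituted. It reasoned that a hydrogen transfer between two carbons would be near-symmetric in itself, so H1 should sit roughly midway. The breaking bond to C1 should stay a little shorter than the forming bond to C7, and the transition state should be central.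

Now the saddle point itself. The calculation locates one with a single imaginary frequency of 1377i cm-1. The path runs in one stage.

The forming bond is the one to take up now. Its end point is an H1-C7 distance of 1.10 Å at the product end of the path, and the saddle point has an H1-C7 distance of 1.42 Å at the transition state. The forecast of 1.48 Å for H1-C7 came out 0.06 Å too long, which counts as a hit.

Across H1, the breaking side has an H1-C1 distance of 1.11 Å at the reactant end of the path, and the saddle point has an H1-C1 distance of 1.34 Å at the transition state. The forecast of 1.38 Å for H1-C1 came out 0.04 Å too long, which counts as a hit. For the motion of H1 itself, H1-C7 makes up 52% of the stretching of the two forming and breaking bonds in the imaginary mode, and H1-C1 makes up 48% of the stretching of the two forming and breaking bonds in the imaginary mode.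

Next, the electronic side of the same structure. For these bonds, by bond order is meant the Wiberg bond order in the IAO basis, by charge the IAO charge, at B3LYP-D3(BJ)/def2-SVP. The two bonds at H1 show H1-C7 with a bond order of 0.42 at the transition state and H1-C1 with a bond order of 0.49. Along the chain the saddle point shows C1-C11 with a bond order of 1.28, C10-C2 with a bond order of 1.35 and C5-C6 with a bond order of 1.32. The other three chain bonds show C11-C10 with a bond order of 1.52, C2-C5 with a bond order of 1.48 and C6-C7 with a bond order of 1.35.

How far have the two bonds at H1 come? H1-C7 stands at 43% of its change in bond order, and H1-C1 stands at 46% of its change in bond order. On average the two forming and breaking bonds stand at 45% of their change in bond order. The balance between them comes out as a synchronicity of 0.96 at the transition state. The blind forecast that the transition state would be central holds: the saddle point is central. H1-C1 and H1-C7 are about equally far along at the transition state.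

A quick look at the charges on the atoms that lose their bond to each other. H1 shows a charge of 0.14 e on H1 at the reactant end of the path and a charge of 0.16 e on H1 at the transition state. C1 shows a charge of -0.24 e on C1 at the reactant end of the path and a charge of -0.20 e on C1 at the transition state.

Energies last. Unless something else is named, an energy here is an electronic energy at ωB97M-V/def2-TZVP on geometries from B3LYP-D3(BJ)/def2-SVP in the gas phase, and a barrier is counted from the reactant at its lowest located minimum. The calculation yields a reaction energy in electronic energy between the separate, relaxed molecules of the two sides at ωB97M-V/def2-TZVP//B3LYP-D3(BJ)/def2-SVP in the gas phase that comes to -4.7 kcal/mol. For the climb, the computed figure is a 28.2 kcal/mol barrier in electronic energy above the reactant at its lowest located minimum at ωB97M-V/def2-TZVP//B3LYP-D3(BJ)/def2-SVP in the gas phase. The blind forecast of 23.0 kcal/mol for the barrier in electronic energy above the reactant at its lowest located minimum at ωB97M-V/def2-TZVP//B3LYP-D3(BJ)/def2-SVP in the gas phase came out 5.2 kcal/mol too low.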